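What lay before the forecaster was a pair of drawn molecules, the list of bonds that change, and the method to be used. No energy, no length and no bond order of the calculation was in view. The drawn reaction is `[H]/[N:9]=[CH:7]\C.C/[CH:1]=[CH:2]\N>>C[CH:7]1[NH:9][CH:2](N)[CH:1]1C`, and partner A is `C/[CH:1]=[CH:2]\N`, which bears C1 and C2, and partner B is `[H]/[N:9]=[CH:7]\C`, which bears C7 and N9.

What do the drawings alone say? C1 and C2 are joined by a double bond, C2 bears an amino group, and C1 bears a methyl group. C7 and N9 are joined by a double bond as well, with a methyl group on C7 and a hydrogen on N9. In the product a ring of four atoms holds C1, C2, N9 and C7. C7-C1 forms and N9-C2 forms. C2-C1 drops to a single bond, and C7-N9 drops to a single bond.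

Which end would attack which? The forecaster reasoned that the amino group on C2 pushes electron density onto C1. The forecaster pictured C7 as the electrophilic carbon of partner B. It reasoned that positive character would develop at C2, and that negative charge would build on N9. From this the carbon-carbon contact was expected to be the tighter of the two at the saddle point, and the nitrogen-carbon contact was expected to be the wider one.

How high would the climb be? The forecaster thought that the closing of a small ring, the twisting of both double bonds and the loss of the conjugation in partner A should all cost energy. It thought that the interaction between the two partners would repay only part of that cost.

Where on the path would the saddle point sit? The forecaster reasoned that one bond would be largely made while the other was only beginning, and that much reorganisation would still be to come. The forecaster concluded that the transition state would be central.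

Now the geometry of the saddle point, where the reacting atoms form a ring of four atoms. The optimised structure has C7-C1 measuring 1.91 Å at the transition state. On this carbon-carbon distance, the forecast of 2.05 Å for C7-C1 was 0.14 Å too long, which counts as a hit.

The other contact joins nitrogen to carbon. Here the calculation finds N9-C2 measuring 2.29 Å. The forecast of 2.50 Å for N9-C2 was 0.21 Å too long.

What does the climb cost? A convention comes before any energy: unless something else is named, an energy here is an electronic energy at ωB97M-V/def2-TZVP on geometries from B3LYP-D3(BJ)/def2-SVP in the gas phase, and a barrier is counted from the complex of the two partners. The two partners can be looked at separately in the shape that each has at the saddle point, and the electronic distortion energy of partner B at B3LYP-D3(BJ)/def2-SVP in the gas phase, 18.5 kcal/mol, is larger than that of partner A, 13.0 kcal/mol. Between them stands an electronic interaction energy of 17.7 kcal/mol between the two distorted partners at the transition state at B3LYP-D3(BJ)/def2-SVP in the gas phase. At this level the interaction is repulsive, so the guess that it would repay part of the cost does not hold. Three methods were applied to the same structures: keeping the structures of the saddle point and of the minima on both sides as B3LYP-D3(BJ)/def2-SVP gave them, the barrier in electronic energy above the complex of the two partners in the gas phase is 57.8 kcal/mol at B3LYP-D3(BJ)/def2-SVP, 57.3 kcal/mol at M06-2X/def2-TZVP and 56.5 kcal/mol at ωB97M-V/def2-TZVP. As to the height of the climb, the blind forecast of 29.0 kcal/mol for the barrier in electronic energy above the complex of the two partners at ωB97M-V/def2-TZVP//B3LYP-D3(BJ)/def2-SVP in the gas phase was 27.5 kcal/mol too low.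

What lies on the far side of the saddle point? The ring is reached with a -10.0 kcal/mol reaction energy in electronic energy between the minima at the two ends of the path at ωB97M-V/def2-TZVP//B3LYP-D3(BJ)/def2-SVP in the gas phase, and the path has a single stage.

How far have the bonds come at the saddle point? A word on the measures: the bond orders are of Wiberg's kind, in the IAO basis and the charges are IAO charges, at B3LYP-D3(BJ)/def2-SVP. For the carbon-carbon bond, C7-C1 has made 53% of its change in bond order at the transition state, and for the nitrogen-carbon bond, N9-C2 has made 21% of its change in bond order. Over both, on average the two forming bonds stand at 37% of their change in bond order. Electron density has moved between the molecules too: partner A has given up 0.36 e of charge at the transition state. Concerning the place of the saddle point on the path, the blind forecast that the transition state would be central does not hold: the saddle point is early.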